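Which groups sit on or next to the reacting atoms of the two molecules on the left, `N#C[C:6]([CH:9]=[CH2:4])=[CH2:5]` and `O=[N+]([O-])[C:7]#[C:8]C(F)(F)F`, and what stands on the right, `N#C[C:6]1=[CH:9][CH2:4][C:8](C(F)(F)F)=[C:7]([N+](=O)[O-])[CH2:5]1`?

As drawn, from left to right, this step is a Diels-Alder reaction with an alkyne as the dienophile.

What does the diene carry? Its four carbons run C5, C6, C9, C4, with double bonds C5-C6 and C9-C4 joined by the single bond C9-C6. C4 and C5 are its two methylene ends. The cyano group stands on C6, right next to C5, while C9, the neighbour of C4, bears one hydrogen.

What does the alkyne carry? C7 and C8 are joined by a triple bond, and neither bears a hydrogen. The nitro group is bound to C7 through its nitrogen, which has a formal plus charge, with a formal minus charge on one of its oxygens. The trifluoromethyl group stands on C8.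

Which bonds are new on the product side? Two bonds form: C4-C8 joins a methylene end to the carbon bearing the trifluoromethyl group, and C5-C7 joins the other methylene end to the carbon bearing the nitro group.

Which bonds are gone? C4-C9 and C6-C5 each drop to a single bond, C8-C7 drops from a triple to a double bond, and C9-C6 rises to a double bond.

What ring results? Six carbons close up in the order C4, C8, C7, C5, C6, C9, with double bonds C8-C7 and C9-C6 and with methylene members C4 and C5 between them.

One set of geometries, optimised at B3LYP-D3(BJ)/def2-SVP, serves both levels; reaction energies are differences between the separate, relaxed molecules of the two sides; the energies are electronic, in the gas phase. This step's reaction energy reads -78.2 kcal/mol at B3LYP/def2-SVP and -86.4 kcal/mol at B3LYP-D3(BJ)/def2-SVP; that is a shift of -8.2 kcal/mol. Among the 393 steps counted for this class, the median shift is -9.3 kcal/mol, with eight of ten between -11.8 kcal/mol and -7.0 kcal/mol; among those counted, this step lies inside that span. For a further step in this class, take 9.3 kcal/mol off the value at B3LYP/def2-SVP, and the result estimates that step's reaction energy at B3LYP-D3(BJ)/def2-SVP, usually to within 2.5 kcal/mol (how far that span reaches from its median); what the margin covers is the shift's spread among the counted steps, not the error of either level. Worked on this step, -78.2 kcal/mol less 9.3 kcal/mol makes -87.5 kcal/mol; the calculation at B3LYP-D3(BJ)/def2-SVP has -86.4 kcal/mol; the two values lie 1.1 kcal/mol apart, inside the margin; without the median shift the two values lie 8.2 kcal/mol apart.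

How often such an estimate holds was counted on some computed cases of the class; for further cases it may hold less often.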